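Student: How high is the barrier for pushing carbon monoxide out of `NC(=O)C(=O)CC(=O)O`, and what does the saddle point look like?

Tutor: Let me begin with what a forecaster thought on seeing only the structures. The forecaster pictured the ketone carbon giving up both carbon neighbours in the same step. It reasoned that the carbamoyl carbon would move onto the carboxyl oxygen during that step. The forecaster argued that two carbon-carbon bonds would have to break while only one carbon-oxygen bond forms, so the climb should be costly. It thought that the amide nitrogen would steady the migrating carbon somewhat, and that the acid oxygen would serve as a reasonable nucleophile. The forecaster judged that the carbonyl group destined to become an enol would pull the other way, and it expected a costly barrier all the same. For the geometry, the forecaster reasoned that both carbon-carbon bonds should be largely broken before the new bonding could develop. It therefore expected a late saddle point, with the methylene-to-ketone bond substantially ruptured and the new carbon-oxygen contact stretched beyond a normal single bond.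

Now the structures themselves. In `N[C:2](=O)[C:3](=[O:5])[CH2:8][C:1](O)=[O:4]`, C3 is the ketone carbon, joined to the amide carbon C2 and to the methylene carbon C8. C2-C3 breaks and C8-C3 breaks, which frees C3 and O5 as `[C-:3]#[O+:5]`. C2-O4 forms, and the remainder is `[CH2:8]=[C:1](O)[O:4][C:2](N)=O`. At the transition state, C2, C3, C8, C1 and O4 make up a ring of five atoms, with O5 outside it.

Start with the geometry. In the optimised reactant there is a C8-C3 distance of 1.51 Å at the reactant end of the path, and the saddle point shows a C8-C3 distance of 2.13 Å at the transition state. For this breaking bond, the forecast of 2.15 Å for C8-C3 came out 0.02 Å too long, which counts as a hit. The other bond to C3 goes from a C2-C3 distance of 1.54 Å at the reactant end of the path to a C2-C3 distance of 1.91 Å at the transition state. The new bond comes next: the calculation finds a C2-O4 distance of 1.64 Å, on the way to a C2-O4 distance of 1.37 Å at the product end of the path. The blind forecast of 1.95 Å for C2-O4 at the transition state came out 0.31 Å too long.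

Lengths are one yardstick of how far each bond has come; bond orders are another. A word on terms: by bond order is meant the Wiberg bond order in the IAO basis, by charge the IAO charge, at B3LYP-D3(BJ)/def2-SVP. On that scale, C8-C3 has covered 64% of the way to its product bond order at the transition state, C2-C3 has covered 48% of the way to its product bond order, and C2-O4 has covered 59% of the way to its product bond order. With C2-O4 ahead of C2-C3 on this measure, the guess that both carbon-carbon bonds would be largely broken before the new bonding developed does not hold. Across the set, the three forming and breaking bonds have made 57% of their change in bond order on average. As to where the saddle point lies along the path, the blind forecast that the transition state would be late does not hold: this is a central transition state.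

Your question about the height is left. The convention for the energy: what follows is electronic energy at ωB97M-V/def2-TZVP on geometries from B3LYP-D3(BJ)/def2-SVP in the gas phase wherever nothing else is named, with each barrier counted from the minimum at the reactant end of the path. The products lie at a reaction energy of 22.6 kcal/mol in electronic energy between the minima at the two ends of the path at ωB97M-V/def2-TZVP//B3LYP-D3(BJ)/def2-SVP in the gas phase. The climb itself comes out as a 67.6 kcal/mol barrier in electronic energy above the minimum at the reactant end of the path at ωB97M-V/def2-TZVP//B3LYP-D3(BJ)/def2-SVP in the gas phase. On that height, the blind forecast of 58.0 kcal/mol for the barrier in electronic energy above the minimum at the reactant end of the path at ωB97M-V/def2-TZVP//B3LYP-D3(BJ)/def2-SVP in the gas phase came out 9.6 kcal/mol too low.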